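Student: When somebody quotes the barrier for bromide swapping places with bromide on this benzyl bromide, which number do they mean?

Tutor: Let us begin with what is drawn. In `Cc1ccc([CH2:6][Br:1])cc1` the reacting carbon C6 carries two hydrogens, the bromine Br1 and a benzene ring, and that ring bears a methyl group at the position opposite C6. The other partner is a free bromide ion, `[Br-:3]`. In this step Br3-C6 forms and C6-Br1 breaks. The product is drawn exactly like the starting bromide, only with Br3 on the carbon and Br1 set free as the anion.

Before any number, here is what a forecaster made of these structures alone. The forecaster reasoned that the incoming and the leaving group are the same element with the same charge, so the two ends of the path should lie at equal energy. For the barrier, the forecaster argued that the ring next to the reacting carbon would stabilise the transition state through conjugation. It reasoned that the para methyl group should help a little further. The forecaster thought that the complex of ion and molecule would gain only a small stabilisation in a polar medium, so that counting from it should add little to the climb. It expected a value somewhat under that of a bromide exchange at a simple primary carbon.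

Now a convention is needed: energies are given in electronic energy at ωB97M-V/def2-TZVP//B3LYP-D3(BJ)/ma-def2-SVP (with p functions on hydrogen) in a conductor-like polarizable continuum model of acetonitrile, unless something else is named, and a barrier is counted from the complex of the two partners; the geometries were optimised in that medium too. For the balance between the two ends, the blind forecast of 0.0 kcal/mol for the reaction energy in electronic energy between the minima at the two ends of the path at ωB97M-V/def2-TZVP//B3LYP-D3(BJ)/ma-def2-SVP (with p functions on hydrogen) in a conductor-like polarizable continuum model of acetonitrile is exactly the calculated value and counts as a hit. The climb to the saddle point is a barrier in electronic energy above the complex of the two partners at ωB97M-V/def2-TZVP//B3LYP-D3(BJ)/ma-def2-SVP (with p functions on hydrogen) in a conductor-like polarizable continuum model of acetonitrile that comes to 16.8 kcal/mol. The blind forecast of 12.0 kcal/mol for the barrier in electronic energy above the complex of the two partners at ωB97M-V/def2-TZVP//B3LYP-D3(BJ)/ma-def2-SVP (with p functions on hydrogen) in a conductor-like polarizable continuum model of acetonitrile lies 4.8 kcal/mol under the calculated value.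

That is one answer to your question, and the same saddle point has others. Keeping every structure fixed and changing only the level of theory, on the geometries optimised at B3LYP-D3(BJ)/ma-def2-SVP (with p functions on hydrogen), the saddle point's and those of the minima on both sides, the barrier in electronic energy above the complex of the two partners in a conductor-like polarizable continuum model of acetonitrile comes to 9.7 kcal/mol at B3LYP-D3(BJ)/ma-def2-SVP (with p functions on hydrogen), 9.7 kcal/mol at B3LYP-D3(BJ)/def2-TZVP, 14.2 kcal/mol at PBE0-D3(BJ)/def2-TZVP and 16.8 kcal/mol at ωB97M-V/def2-TZVP.

The medium is the remaining setting to vary. For dichloromethane, going from the gas phase to a conductor-like polarizable continuum model of dichloromethane at B3LYP-D3(BJ)/ma-def2-SVP (with p functions on hydrogen), both on the geometries optimised in a conductor-like polarizable continuum model of acetonitrile, in electronic energy, raises the barrier, counted from the complex of the two partners, by 6.2 kcal/mol. With the medium of the geometries themselves, going from the gas phase to a conductor-like polarizable continuum model of acetonitrile at B3LYP-D3(BJ)/ma-def2-SVP (with p functions on hydrogen), both on the geometries optimised in a conductor-like polarizable continuum model of acetonitrile, in electronic energy, raises the barrier, counted from the complex of the two partners, by 6.6 kcal/mol. Finally, going from the gas phase to a conductor-like polarizable continuum model of water at B3LYP-D3(BJ)/ma-def2-SVP (with p functions on hydrogen), both on the geometries optimised in a conductor-like polarizable continuum model of acetonitrile, in electronic energy, raises the barrier, counted from the complex of the two partners, by 6.6 kcal/mol.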